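Let us put the step on the board and look at it for a while: `CC(C)O[C:7](=[O:5])[CH:9]=[C:6]=[O:10].FC[CH:1]=[O:8]>>CC(C)O[C:7]1=[CH:9][C:6](=[O:10])[O:8][C@H:1](CF)[O:5]1`. The forecaster reasoned at first sight that the two new bonds should not form in step. The step drawn here, read from left to right, is a [4+2] cycloaddition of an alpha-oxoketene with a carbonyl compound to a 1,3-dioxin-4-one. Partner A is `CC(C)O[C:7](=[O:5])[CH:9]=[C:6]=[O:10]`, which bears O5, C6, C7, C9 and O10, and partner B is `[O:8]=[CH:1]CF`, which bears C1 and O8.

Now we follow that thought along the atoms. The forecaster judged the central ketene carbon C6 to be the most electrophilic site in the system. It thought of the aldehyde oxygen O8 as a weak nucleophile that should still reach C6 readily. So the forecaster expected a short C6-O8 contact at the transition state. Then we go to the other end of the ring. The forecaster pictured O5 as an ester carbonyl oxygen with added donation from the isopropoxy oxygen through C7. The aldehyde carbon C1 should gain electrophilic character by induction from the fluoromethyl group. That pairing should be favourable but should trail, so O5-C1 would stay long at the transition state.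

What about the height of the barrier? The forecaster reasoned that a reactive ketene and a fluorinated aldehyde should keep the barrier down. It also reasoned that the weak nucleophile and the bending of the linear ketene should push the barrier back up. Finally, the forecaster judged that one advanced bond, one lagging bond and a partly bent ketene would put the transition state at the centre of the path.

Let us leave the forecast there and read the drawing once more. The product on the board is a six-membered ring. O5-C1 forms and C6-O8 forms. In the ring, C7-C9 rises to a double bond, while O5-C7 drops to a single bond. C9-C6 drops to a single bond as well, and C1-O8 drops to a single bond.

Now we take the distances, starting with the ketene carbon. The optimised saddle point has C6-O8 at 1.99 Å at the transition state. On this distance, the forecast of 1.75 Å for C6-O8 came out 0.24 Å too short. We move across the ring to the aldehyde carbon, where the calculation finds O5-C1 at 2.09 Å. The forecast of 2.30 Å for O5-C1 came out 0.21 Å too long. For scale, the path ends with C6-O8 at 1.41 Å at the product end of the path and O5-C1 at 1.43 Å.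

Back at the saddle point, we want to see the bonding as well as the distances. The bond orders are of Wiberg's kind, in the IAO basis and the charges are IAO charges, at B3LYP-D3(BJ)/def2-SVP. The two new bonds carry a C6-O8 bond order of 0.27 at the transition state and an O5-C1 bond order of 0.21. The old carbonyl of the aldehyde stands at a C1-O8 bond order of 1.65, and the ketene end has a C6-O10 bond order of 2.01. Around the ring we write down an O5-C7 bond order of 1.54, a C7-C9 bond order of 1.16 and a C9-C6 bond order of 1.47.

How far have the new bonds come? C6-O8 has made 29% of its change in bond order, and O5-C1 has made 23% of its change in bond order. The two forming bonds have made 26% of their change in bond order on average. As for where the saddle point stands along the path, the blind forecast that the transition state would be central does not hold: the transition state is early.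

Next we ask about charge passing between the two molecules. At this point, partner A has taken up 0.05 e of charge at the transition state, and partner B has given up 0.05 e of charge at the transition state. For the frontier orbitals we go back to the separate partners. Partner A offers the HOMO of partner A at -7.2 eV at B3LYP-D3(BJ)/def2-SVP and the LUMO of partner A at -1.7 eV at B3LYP-D3(BJ)/def2-SVP. Partner B offers the HOMO of partner B at -7.5 eV at B3LYP-D3(BJ)/def2-SVP and the LUMO of partner B at -1.3 eV at B3LYP-D3(BJ)/def2-SVP. Across the pair, the gap from the HOMO of partner A to the LUMO of partner B at B3LYP-D3(BJ)/def2-SVP, 5.9 eV, and the gap from the HOMO of partner B to the LUMO of partner A at B3LYP-D3(BJ)/def2-SVP, 5.8 eV, are about the same.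

That leaves the energies, and we fix the convention here. The level is ωB97X-D/def2-TZVP//B3LYP-D3(BJ)/def2-SVP in the gas phase and the energies are given in electronic energy, unless something else is named; a barrier is counted from the separated molecules. We start with the cost of the shapes. The electronic distortion energy of partner A at B3LYP-D3(BJ)/def2-SVP in the gas phase, 14.7 kcal/mol, is larger than that of partner B, 2.8 kcal/mol. Against that cost stands an electronic interaction energy of -18.4 kcal/mol between the two distorted partners at the transition state at B3LYP-D3(BJ)/def2-SVP in the gas phase. Over the whole step, the calculation arrives at a reaction energy in electronic energy between the separate, relaxed molecules of the two sides at ωB97X-D/def2-TZVP//B3LYP-D3(BJ)/def2-SVP in the gas phase that comes to -17.3 kcal/mol. For the climb itself, the computed path has a barrier in electronic energy above the separated molecules at ωB97X-D/def2-TZVP//B3LYP-D3(BJ)/def2-SVP in the gas phase that comes to 6.9 kcal/mol. The blind forecast of 15.0 kcal/mol for the barrier in electronic energy above the separated molecules at ωB97X-D/def2-TZVP//B3LYP-D3(BJ)/def2-SVP in the gas phase came out 8.1 kcal/mol too high.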